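One forecaster saw only the drawn reaction, `c1cc(C(=O)Nc2c(cccc2)N)ccc1CN1C(=O)c2ccc(cc2[C:7](=[CH2:1])C1)C(NCCN)=O.C[N:5](C)[CH2:9]>>c1cc2c(cc1C(NCCN)=O)[C:7]([CH2:1][CH2:9][N:5](C)C)CN(C2=O)Cc1ccc(C(=O)Nc2ccccc2N)cc1`, plus the list of bonds that change. The level of theory and the medium were also given, but no number from the calculation was. The change drawn is an attack of a carbon radical on the methylene carbon of a vinyl arene.

The substrate holds a six-membered lactam ring fused to a benzene ring. The lactam nitrogen carries a para-substituted benzyl group that ends in an aminophenyl amide, and the fused benzene ring carries an aminoethyl amide side chain. In the alkene, C7 is joined to C1 by a double bond, and C1 is the methylene end. The radical centre is C9, a methylene carbon bonded to N5, which bears two methyl groups. Between the two sides of the reaction, C1-C9 forms and C1-C7 becomes a single bond. N5-C9 is drawn single on both sides. In the product, C7 carries the unpaired electron.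

The forecaster reasoned that the nitrogen lone pair would make the radical strongly nucleophilic. The forecaster judged the alkene to be styrene-like, with two carbonyl groups on the ring that should lower the acceptor orbital. The forecaster expected charge transfer from the radical into the ring to stabilise the transition state. It expected an early transition state with a long forming C1-C9 bond. For the barrier, the forecaster pictured the radical lying against the large substrate in weak contacts at its amide and aromatic sites. It reasoned that some of this contact should be given up at the alkene. The forecaster judged the intrinsic barrier to be low and expected the lost contact to add to it.

OrbMol v2 (a neural network potential) gave both geometries and energies. The zero is the complex of the two partners, with gas-phase electronic energy.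

The alkene of the substrate carries C1-C7 at 1.33 Å at the path's reactant end, and the radical carries N5-C9 measuring 1.37 Å at the path's reactant end. Next comes a C1-C7 distance of 1.36 Å in the transition state, beside N5-C9 at 1.35 Å in the transition structure. The new bond between the partners shows C1-C9 at 2.33 Å at the saddle. The guess of 2.34 Å for C1-C9 ended up 0.01 Å too long. The remaining picture holds a C1-C9 distance of 1.54 Å at the path's product end, with C1-C7 of length 1.49 Å at the path's end and an N5-C9 distance of 1.45 Å at the product end of the path.

The energy balance of the step is a reaction energy of -20.7 kcal/mol between the minima at either end. The step faces a barrier of 7.2 kcal/mol. The blind forecast of 7.0 kcal/mol for the barrier turned out 0.2 kcal/mol too low. A single conformer and arrangement of the partners was followed, and a lower one may exist. The potential imitates ωB97M-V with def2-TZVPD.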